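The problem as it is set: `[H]/N=[C:3](/N)[CH2:1][C@@H:7](N)[N:5](C)N>>N[CH:7]=[CH2:1].[H]/N=[C:3](\N)[N:5](C)N`. How high is the barrier of this step, and what is its reaction energy? The convention of the answer: what follows is electronic energy at B3LYP-D3/TZVP in the gas phase wherever nothing else is named, with each barrier counted from the reactant as the data set optimised it on its own. Bond orders and charges are ours, at B3LYP-D3(BJ)/def2-SVP on the geometries of the RGD1 data set; the energies are that set's own, at B3LYP-D3/TZVP; the set assigned the saddle point to this reaction with a trained classifier, and it reports no path followed from it at a DFT level.

What has to be known first is which bonds change. This can be read off the drawn structures. In the reactant C3, the amidine carbon, is bonded to the methylene carbon C1. C1 is bonded to C7, which bears an amino group and the methylated hydrazine nitrogen N5. In the products C3 and N5 sit in one molecule and C7 and C1 in the other. So N5-C3 forms, C1-C3 breaks and C7-N5 breaks, and C7-C1 rises to a double bond. The four reacting atoms C3, C1, C7 and N5 make a ring of four atoms at the transition state.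

What would one say of this from the structures alone? The forecaster pictured C3 as an electrophilic carbon that the lone pair on N5 should attack readily. It reasoned that the amino group on C7 would push electron density toward C7 and C1 as C7-N5 stretches, and that this would help the amidine part to leave. The forecaster thought a ring of four atoms should be costly, but it expected the polar push and pull to keep the barrier below that of an unassisted reaction of this kind. For the geometry, it expected C7-N5 to be stretched but not gone. The forecaster reasoned that the polar drive should advance N5-C3, so that this new bond should be the shorter of the two.

How high is the barrier, then? The calculation gives a barrier of 63.3 kcal/mol in electronic energy at B3LYP-D3/TZVP in the gas phase (above the reactant as the data set optimised it on its own). On the height: the blind forecast of 36.0 kcal/mol for the barrier in electronic energy at B3LYP-D3/TZVP in the gas phase (above the reactant as the data set optimised it on its own) came out 27.3 kcal/mol too low.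

Where do the products lie? The calculation gives a reaction energy in electronic energy at B3LYP-D3/TZVP in the gas phase (between the molecules of the two sides, each as the data set optimised it on its own) that comes to 15.3 kcal/mol. For the back reaction there is a reverse barrier in electronic energy at B3LYP-D3/TZVP in the gas phase (above the separate products, each as the data set optimised it on its own) that comes to 48.0 kcal/mol.

What does the ring look like at the saddle point? The calculated geometry has N5-C3 at 1.62 Å and C1-C3 at 1.63 Å and C7-N5 at 2.25 Å at the transition state. On the forming bond: the forecast of 1.90 Å for N5-C3 came out 0.28 Å too long. On the breaking bond to nitrogen: the forecast of 2.10 Å for C7-N5 came out 0.15 Å too short, which counts as a hit.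

Lengths alone do not say how much of each bond is there, and for that a definition is needed: bond orders are Wiberg bond orders in the IAO basis and charges are IAO charges, at B3LYP-D3(BJ)/def2-SVP on the data set's geometries. The calculation gives an N5-C3 bond order of 0.73 at the transition state and a C7-C1 bond order of 1.10. On the two breaking bonds: the bond order of C7-N5 at the transition state, 0.24, is smaller than that of C1-C3, 0.79. How far has each bond changed between reactant and product? Bond by bond: N5-C3 stands at 66% of its change in bond order at the transition state, C1-C3 stands at 19% of its change in bond order, and C7-N5 stands at 75% of its change in bond order. For the carbon-carbon bond against the new bond: N5-C3 is further along than C1-C3 at the transition state. As a measure of how evenly the changes are shared, the calculation gives a synchronicity of 0.68 at the transition state. On the average of the three: the three forming and breaking bonds have made 53% of their change in bond order on average at the transition state, and this is a central transition state.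

Where does the charge sit in the ring? The calculation gives a charge of 0.33 e on C3 at the transition state and a charge of -0.31 e on C1. The other two ring atoms carry a charge of 0.13 e on C7 and a charge of -0.19 e on N5.

In short: a barrier of 63.3 kcal/mol in electronic energy at B3LYP-D3/TZVP in the gas phase (above the reactant as the data set optimised it on its own); a reaction energy of 15.3 kcal/mol in electronic energy at B3LYP-D3/TZVP in the gas phase (between the molecules of the two sides, each as the data set optimised it on its own).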